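`CC(C)O[C@@H:7]1[CH:8]=[CH:5][CH2:1][S:4]1(=O)=O`

Two bonds have to break in this step, C7-S4 and C1-S4, and no bond forms between atoms that were unconnected. The five-membered ring of `CC(C)O[C@@H:7]1[CH:8]=[CH:5][CH2:1][S:4]1(=O)=O` opens and `O=S=O` leaves. Within the carbon chain, C7-C8 rises to a double bond, C5-C1 rises to a double bond, and C8-C5 drops to a single bond. The product is the diene `[CH2:1]=[CH:5]/[CH:8]=[CH:7]/OC(C)C`, with the isopropoxy group on C7. How high is the saddle point that separates the reactant from these two products? And what does "the barrier" mean here: which kind of energy is quoted, and from which starting point is it counted?

What follows is electronic energy at ωB97M-V/def2-TZVP on geometries from B3LYP-D3(BJ)/def2-SVP in the gas phase wherever nothing else is named, with each barrier counted from the reactant at its lowest located minimum. On that footing the calculation finds a 24.6 kcal/mol barrier in electronic energy above the reactant at its lowest located minimum at ωB97M-V/def2-TZVP//B3LYP-D3(BJ)/def2-SVP in the gas phase. The next kind of energy brings in the zero-point vibrations, and the step then has a 23.2 kcal/mol barrier in electronic energy with zero-point energy above the reactant at its lowest located minimum at ωB97M-V/def2-TZVP//B3LYP-D3(BJ)/def2-SVP in the gas phase. Thermal terms lead on to enthalpy, where the step has a 23.4 kcal/mol barrier in enthalpy above the reactant at its lowest located minimum at ωB97M-V/def2-TZVP//B3LYP-D3(BJ)/def2-SVP in the gas phase. Free energy comes next, with a 22.8 kcal/mol barrier in free energy (harmonic, 1 atm) above the reactant at its lowest located minimum at ωB97M-V/def2-TZVP//B3LYP-D3(BJ)/def2-SVP in the gas phase. Measured against the bare electronic energy, going from electronic energy to free energy (harmonic, 1 atm) at B3LYP-D3(BJ)/def2-SVP in the gas phase lowers the barrier, counted from the reactant at its lowest located minimum, by 1.8 kcal/mol.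

The treatment of low modes after Grimme gives each vibration an entropy between that of a harmonic oscillator and that of a free rotor, the closer to the rotor the softer the vibration, while zero-point energy and enthalpy stay harmonic. With that treatment the step has a 22.9 kcal/mol barrier in free energy (low modes after Grimme, 1 atm) above the reactant at its lowest located minimum at ωB97M-V/def2-TZVP//B3LYP-D3(BJ)/def2-SVP in the gas phase. The standard state is the remaining variation in the kind of energy. For the harmonic treatment, the step then has a 22.8 kcal/mol barrier in free energy (harmonic, 1 M) above the reactant at its lowest located minimum at ωB97M-V/def2-TZVP//B3LYP-D3(BJ)/def2-SVP in the gas phase. For the treatment after Grimme, the same change of standard state gives a 22.9 kcal/mol barrier in free energy (low modes after Grimme, 1 M) above the reactant at its lowest located minimum at ωB97M-V/def2-TZVP//B3LYP-D3(BJ)/def2-SVP in the gas phase.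

That leaves the starting point of the count. Every barrier so far starts from the reactant at its lowest located minimum. The minimum at the reactant end of the path is a starting point of its own. Counted from there, the same saddle point stands at a 23.0 kcal/mol barrier in electronic energy above the minimum at the reactant end of the path at ωB97M-V/def2-TZVP//B3LYP-D3(BJ)/def2-SVP in the gas phase.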